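`O[CH:6]=[O:2].C/[CH:5]=[CH:1]\N`

A ring of four reacting atoms, C1, C5, C6 and O2, stands at the saddle point of `O[CH:6]=[O:2].C/[CH:5]=[CH:1]\N>>C[CH:5]1[CH:6](O)[O:2][CH:1]1N`. This step is classed by the bonds that change in it: a carbon-carbon bond forms, a carbon-oxygen bond forms, a carbon-carbon double bond becomes a single bond and a carbon-oxygen double bond becomes a single bond; the other members are steps that start from two molecules, taken from a public data set and computed anew, that share this pattern. The class takes in which changing bonds share an atom and leaves out all else in a structure; in size the members go up to 10 non-hydrogen atoms.

One molecule, `O[CH:6]=[O:2]`, is formic acid: C6 bears one hydrogen and a hydroxyl group, and O2 is its carbonyl oxygen, joined to C6 by a double bond. The other molecule, `C/[CH:5]=[CH:1]\N`, is an enamine, an alkene with an amino group on C1 and a methyl group on C5; each of these two carbons also bears one hydrogen, and the drawing places the amino and methyl groups cis across the C1-C5 double bond. Two new bonds link the molecules. C5-C6 forms between the methyl-bearing carbon of the alkene and the carbon of the acid. C1-O2 forms between the amino-bearing carbon and the carbonyl oxygen. C1-C5 drops to a single bond, and C6-O2 drops to a single bond. The product, `C[CH:5]1[CH:1](N)[O:2][CH:6]1O`, is an oxetane, with a new four-membered ring that holds O2 as its ether oxygen. C6 now bears two oxygens, the hydroxyl group and O2; C1 bears the nitrogen of the amino group and O2; C5, bonded to both of these carbons, bears the methyl group.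

Measured from the separated molecules, the two barriers share one level, B3LYP-D3(BJ)/def2-SVP, which also gave geometries and harmonic frequencies; each gas counts as ideal, 1 atm, 298.15 K; in this class two molecules meet at the saddle point. Zero-point energy, thermal enthalpy and entropy all change on the way up; the first two changes, and minus the temperature times the third, make the electronic barrier a free energy of activation. +14.1 kcal/mol: that is the correction of this step, whose barrier is 37.3 kcal/mol in electronic energy and 51.4 kcal/mol in free energy. Taken alone the entropy term amounts to +13.9 kcal/mol; joining two freely moving molecules into one unit at the saddle point trades translation and rotation for vibration. Among 181 steps of this class the correction runs from +12.1 kcal/mol to +15.3 kcal/mol in four cases of five, with +13.7 kcal/mol as its median; the step told here lies inside that range. A margin of 1.6 kcal/mol around the electronic barrier plus 13.7 kcal/mol took in at least four in five of these steps: keep it for a further step. On this step the rule predicts 51.0 kcal/mol, the calculation finds 51.4 kcal/mol, 0.4 kcal/mol away, inside the margin.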